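The question is how the reaction `C/[N+:2]([CH2-:5])=[CH:4]/[C:1](C)=[O:9].c1cncc([C:7]#[CH:8])c1>>C[N:2]1[CH2:5][C:7](c2cccnc2)=[CH:8][C@H:4]1[C:1](C)=[O:9]` runs along its path, where its transition state lies and how high its barrier stands.

Two bonds have to be made, C4-C8 and C5-C7, and as drawn no bond has to be broken. One partner, `[CH2-:5]/[N+:2](C)=[CH:4]\[C:1](C)=[O:9]`, holds N2 between C4 and C5. N2 bears a formal positive charge and a methyl group and is double-bonded to C4. C5 is a methylene carbon with a formal negative charge. C4 carries one hydrogen and the acetyl group, whose carbonyl carbon is C1 and whose oxygen is O9. The other partner, `[CH:8]#[C:7]c1cccnc1`, has the triple bond C8-C7, which joins the terminal carbon C8, with its hydrogen, to C7, which bears the pyridine ring. So C4 has to bond to the terminal carbon, and C5 to the carbon that bears the ring.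

The drawn product, `C[C:1](=[O:9])[C@@H:4]1[CH:8]=[C:7](c2cccnc2)[CH2:5][N:2]1C`, contains a five-membered ring with one nitrogen. Inside that ring, C8-C7 is drawn as a double bond, N2-C4 has become a single bond, and N2 and C5 carry no formal charge. C4 is a stereocentre with the acetyl group on it.

The step drawn here, read from left to right, is a 1,3-dipolar cycloaddition of an azomethine ylide to an alkyne.

Energies are given in electronic energy at B3LYP-D3(BJ)/def2-SVP in the gas phase, unless something else is named, and a barrier is counted from the complex of the two partners. Bond orders are Wiberg bond orders in the IAO basis.

The atoms to read along the path are C4 and C8 for one new bond, C5 and C7 for the other. In the calculation, at 26% of the stretch of the path in which the bonds change the electronic energy at B3LYP-D3(BJ)/def2-SVP in the gas phase is 10.5 kcal/mol above the complex of the two partners, with C4-C8 at 2.43 Å (bond order 0.19), C5-C7 at 2.49 Å (0.16).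

Where does the transition state lie? The transition state comes at 34% of the stretch of the path in which the bonds change. In it, the carbonyl group C1-O9 is s-cis to the reacting N2-C4 double bond.

How high is the barrier to it? The climb comes out as a barrier in electronic energy above the complex of the two partners at B3LYP-D3(BJ)/def2-SVP in the gas phase that comes to 11.1 kcal/mol. Beside it stands a barrier in electronic energy above the complex of the two partners at ωB97M-V/def2-TZVP//B3LYP-D3(BJ)/def2-SVP in the gas phase that comes to 12.4 kcal/mol.

How much of their change in bond order have the two forming bonds made at the transition state? The two forming bonds have made 25% of their change in bond order at the transition state, on average: by that measure (under 40% early, over 60% late) it is early; where it lies on the way, in per cent of the stretch, is another measure. The path has a single stage.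

Then C4-C8 and C5-C7 are the bonds to read once more. On the computed path, at 50% of the stretch of the path in which the bonds change the electronic energy at B3LYP-D3(BJ)/def2-SVP in the gas phase is 7.9 kcal/mol above the complex of the two partners, with C4-C8 at 2.17 Å (bond order 0.46), C5-C7 at 2.17 Å (0.45).

The point at 50% of that stretch is not the path's end: its energy stands 62.2 kcal/mol above the minimum at the product end of the path. The calculation gives a reaction energy in electronic energy between the minima at the two ends of the path at B3LYP-D3(BJ)/def2-SVP in the gas phase that comes to -54.3 kcal/mol.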